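Which bonds change in this reaction, and what does its barrier tell me about a further one?

Let us take the reaction as drawn: `O=[N+]([O-])c1cccc([C@@H:2]2[CH:5]=[CH:4][CH2:1]2)c1>>O=[N+]([O-])c1cccc(/[CH:2]=[CH:5]/[CH:4]=[CH2:1])c1`.

As drawn, from left to right, this step is an electrocyclic ring opening of a cyclobutene.

Start with what sits on the reacting atoms. The molecule on the left holds a four-membered all-carbon ring with one double bond, and a benzene ring is attached to that ring. The benzene ring carries a nitro group in the meta position relative to this attachment. The nitro nitrogen has a formal positive charge, and one of its oxygens has a formal negative charge.

Now the labels. C2 is the ring carbon that bears the aryl group. It also bears one hydrogen, and it is the one stereocentre as drawn. Its two neighbours in the ring are C5 and C1. C5 and C4 are the two alkene carbons, each with one hydrogen. C1 is a methylene carbon, linked to C4 and C2. The aryl group thus stands on C2, and C5, C4 and C1 carry hydrogen alone.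

Four bonds change, all among these four carbons. C2-C1 breaks, and the four-membered ring is lost with it. C2-C5 rises to a double bond. C4-C1 rises to a double bond. C5-C4 drops to a single bond. Every hydrogen stays on its carbon, and the benzene ring and the nitro group appear unchanged on the right.

What is new on the right is an open chain, a diene. C2 now bears the aryl group and one hydrogen, and C1 is a terminal methylene group. The double bond at C2 is drawn trans, with the aryl group and C4 on opposite sides.

B3LYP-D3(BJ)/def2-SVP for energies, geometries and harmonic frequencies alike, an ideal gas at 298.15 K and 1 atm; in this class one molecule passes through the saddle point, and barriers count from the reactant at its lowest located minimum. The Gibbs free energy of activation is the electronic barrier plus the changes in zero-point energy and thermal enthalpy, plus the entropy term, which is minus the temperature times the change in entropy. 28.0 kcal/mol in electronic energy, 26.7 kcal/mol in free energy: a correction of -1.3 kcal/mol. 208 reactions counted for the class: a median correction of -1.8 kcal/mol, four in five between -2.5 kcal/mol and -1.3 kcal/mol; here it lies at the upper end of that range. What to try on a further reaction of the class: take off 1.8 kcal/mol, allow a margin of 0.7 kcal/mol; at least four cases in five stayed inside that. For this reaction the median correction gives 26.2 kcal/mol, the computed barrier 26.7 kcal/mol: a gap of 0.5 kcal/mol, inside the margin.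

How often such an estimate holds was counted on some computed cases of the class; for further cases it may hold less often.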